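Here is your reaction, `[CH2:8]=[CH2:7].CN[CH:5]=O>>CN[C:5](=O)[CH2:7][CH3:8]`: which bonds have to be made and broken among C5, H5, C7 and C8? The class of this step gathers steps that start from two molecules, drawn from a public data set and recomputed alike, in each of which, as here, a carbon-carbon bond forms, a carbon-hydrogen bond forms, a carbon-hydrogen bond breaks and a carbon-carbon double bond becomes a single bond. The sorting looks at the changing bonds and at which of them share an atom, at nothing beyond in the molecules; the members hold up to 10 non-hydrogen atoms.

Let us name them one by one: C8-H5 forms, C7-C5 forms, C5-H5 breaks, and C7-C8 drops to a single bond. What are the two molecules? On one side you have ethene, `[CH2:8]=[CH2:7]`: two methylene carbons, C7 and C8, joined by the double bond and carrying two hydrogens each. On the other side stands methylformamide, `CN[CH:5]=O`. What sits at C5? This carbon carries H5, a doubly bonded oxygen and a nitrogen, and that nitrogen bears a methyl group and one hydrogen. Where do the changing bonds meet? At the saddle point the reacting atoms form a ring of four atoms: C5, H5, C8 and C7. And what is new in the product, `[CH3:8][CH2:7][C:5](=O)NC`? C5 now bears C7 in the place of H5, and C8 has become a methyl end carrying the former H5, which puts an ethyl group on the amide carbon.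

Gas phase, electronic energies, barriers from the separated molecules; the geometries come from B3LYP-D3(BJ)/def2-SVP. This step's barrier is 77.2 kcal/mol at B3LYP/def2-SVP and 73.0 kcal/mol at B3LYP-D3(BJ)/def2-SVP: it moves by -4.2 kcal/mol. Its class, 86 steps computed alike, has a median of -5.7 kcal/mol for that change, with eight of ten from -7.4 kcal/mol to -4.2 kcal/mol: this step lies at the upper edge of that span. For a next step of this class computed alike, add the class's median to its barrier at B3LYP/def2-SVP and allow 1.7 kcal/mol either way for the barrier at B3LYP-D3(BJ)/def2-SVP: eight of ten or more of the counted steps lay inside. This step itself: 77.2 kcal/mol at B3LYP/def2-SVP against 73.0 kcal/mol at B3LYP-D3(BJ)/def2-SVP, 4.2 kcal/mol apart; with the median added 71.5 kcal/mol, 1.5 kcal/mol apart: within the allowance. This step is one of the 86 steps counted.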